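We begin at the reactant end of the path, with both molecules on the board and every bond as drawn: `C[S:5]C(F)(F)F.C1CC1[C:3](=[O:2])[O:4][OH:1]>>C[S@@:5](C(F)(F)F)=[O:1].C1CC1[C:3]([OH:2])=[O:4]`. The step drawn here, read from left to right, is an oxidation of a sulfide or thiophene at sulfur by a peracid.

Let us read the left side slowly. S5 carries a methyl group and a trifluoromethyl group and has no bond to oxygen. The other molecule carries a three-membered carbon ring. That ring is attached to C3, and C3 holds O2 by a double bond and O4 by a single bond. O4 is tied to O1, and O1 carries H1, which gives a chain from C3 through O4 and O1 to H1.

Now the right side. O1 is bound to S5 by a double bond, the former H1 is bound to O2, and O4 is the doubly bonded oxygen on C3. Counting across the arrow, two bonds form, S5-O1 and H1-O2, and two break, O1-H1 and O1-O4. As drawn, C3-O2 drops to a single bond and O4-C3 rises to a double bond. O1 passes from O4 to S5, and H1 passes from O1 to O2.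

We want numbers on all of this. Before we put energies on the board, the level is B3LYP-D3(BJ)/def2-SVP in the gas phase and the energies are given in electronic energy, unless something else is named; a barrier is counted from the complex of the two partners. For the bonds, by bond order is meant the Wiberg bond order in the IAO basis, by charge the IAO charge.

The atoms to watch are O1 and H1, each with its old and its new neighbour: O4 and S5 for O1, O1 and O2 for H1. In the calculation, at 5% of the stretch of the path in which the bonds change the electronic energy at B3LYP-D3(BJ)/def2-SVP in the gas phase is 10.1 kcal/mol above the complex of the two partners, with S5-O1 at 2.49 Å (bond order 0.07), H1-O2 at 1.71 Å (0.11), O1-H1 at 0.99 Å (0.74), O1-O4 at 1.47 Å (0.91).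

Where on the way does the transition state lie? The transition state comes at 54% of the stretch of the path in which the bonds change. Judged by how far the bond changes have come at the transition state, 34% on average (under 40% early, over 60% late), the transition state is early; the per cent of the stretch says where it lies on the way, which is another measure. For the climb to that saddle point the calculation gives a barrier of 21.5 kcal/mol in electronic energy above the complex of the two partners at B3LYP-D3(BJ)/def2-SVP in the gas phase. Beside it stands a barrier of 27.9 kcal/mol in electronic energy above the complex of the two partners at ωB97M-V/def2-TZVP//B3LYP-D3(BJ)/def2-SVP in the gas phase.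

Which of the two new bonds has come further at that saddle point, S5-O1 or H1-O2? At the transition state, S5-O1 is further along than H1-O2. And of the two bonds at O1 that break, which has gone further, O1-H1 or O1-O4? At the transition state, O1-H1 is less advanced than O1-O4.

Do these bonds change together or one after the other? Along the path O1-H1 lags behind O1-O4, and along the path H1-O2 lags behind S5-O1. Along the path H1-O2 and O1-H1 change together. Both of these bonds hold H1. Along the path the bonds change in one stage.

Then we return to H1 and O1 and read their bonds again. We find that at 99% of the stretch of the path in which the bonds change the electronic energy at B3LYP-D3(BJ)/def2-SVP in the gas phase is 5.2 kcal/mol below the complex of the two partners, with S5-O1 at 1.64 Å (bond order 1.08), H1-O2 at 1.01 Å (0.67), O1-H1 at 1.54 Å (0.19), O1-O4 at 2.26 Å (0.04). At 99% of that stretch the path is not yet at its end: the energy there lies 27.4 kcal/mol above the minimum at the product end of the path. The step carries a -32.6 kcal/mol reaction energy in electronic energy between the minima at the two ends of the path at B3LYP-D3(BJ)/def2-SVP in the gas phase. Oxidised sulfur needs a larger basis than def2-SVP. This step's reaction energy is better taken from ωB97M-V/def2-TZVP, which on the same geometries gives -42.0 kcal/mol.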